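Look at the reactant, `CC[N@H+:2]([O-:7])[CH2:6]N`, and read off what sits around the reacting atoms. N2 carries four things: an ethyl group, a hydrogen, the oxygen O7 and the methylene carbon C6. It bears the formal positive charge, and O7, bonded to N2 alone, bears the negative one. C6 in turn holds an amino group as well as its two hydrogens. Now look at the product, `CC[NH:2][O:7][CH2:6]N`. What has happened? C6 has left N2 and sits on O7, and both formal charges are gone. You can write the whole step as `CC[N@H+:2]([O-:7])[CH2:6]N>>CC[NH:2][O:7][CH2:6]N`. Two bonds change: C6-N2 breaks and C6-O7 forms, while N2 and O7 stay joined throughout. So the aminomethyl group moves from one atom to its neighbour.

Where do the geometries come from? The saddle point and the minima on both sides of it were optimised at B3LYP-D3(BJ)/def2-SVP in the gas phase; every other level you will hear about is a single point on those structures.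

That leaves you with questions. How high is the barrier for this migration? What does each of the other levels give for it? And where does the product end lie in energy relative to the reactant end?

One convention before any energy: unless something else is named, an energy here is an electronic energy at B3LYP-D3(BJ)/def2-SVP in the gas phase, and a barrier is counted from the minimum at the reactant end of the path.

Take the barriers in turn, starting with the geometry's own level. On those structures, the barrier in electronic energy above the minimum at the reactant end of the path in the gas phase, always with the saddle point and the minima on both sides as optimised at B3LYP-D3(BJ)/def2-SVP, comes to 50.4 kcal/mol at B3LYP-D3(BJ)/def2-SVP, 49.4 kcal/mol at B3LYP/def2-SVP and 56.0 kcal/mol at M06-2X/def2-TZVP.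

Now to the reaction energies, in the same order of levels. For the geometry's own level the calculation finds a -19.1 kcal/mol reaction energy in electronic energy between the minima at the two ends of the path at B3LYP-D3(BJ)/def2-SVP in the gas phase. Next you have a -20.6 kcal/mol reaction energy in electronic energy between the minima at the two ends of the path at B3LYP/def2-SVP//B3LYP-D3(BJ)/def2-SVP in the gas phase. The third entry is a -16.2 kcal/mol reaction energy in electronic energy between the minima at the two ends of the path at M06-2X/def2-TZVP//B3LYP-D3(BJ)/def2-SVP in the gas phase.

How do the barriers stand against the geometry's own level? For the second level, set against B3LYP-D3(BJ)/def2-SVP, B3LYP/def2-SVP//B3LYP-D3(BJ)/def2-SVP moves the barrier, counted from the minimum at the reactant end of the path, by 0.9 kcal/mol, which counts as about the same, both in electronic energy in the gas phase. For the third, set against B3LYP-D3(BJ)/def2-SVP, M06-2X/def2-TZVP//B3LYP-D3(BJ)/def2-SVP raises the barrier, counted from the minimum at the reactant end of the path, by 5.7 kcal/mol, both in electronic energy in the gas phase.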